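Let us begin at the board with what the drawing gives us, starting from the groups around the reacting atoms. On the left stand two ketenes, `CC(C)(C)C=[C:9]=[O:3]` and `O=[C:5]=[CH:4]F`. In the tert-butyl ketene, C9 is the middle carbon: it is double-bonded to O3 on one side and on the other to a carbon that bears the tert-butyl group and one hydrogen. In the fluoroketene, C5 is the middle carbon and keeps a double bond to its own oxygen, while C4 is the end carbon and bears the fluorine and one hydrogen. So the tert-butyl group stands one carbon away from C9, and the fluorine stands directly on C4.

On the right stands `CC(C)(C)/C=[C:9]1\[O:3][C:5](=O)[C@@H:4]1F`. The drawn product carries a four-membered ring. Walking round it we pass C9, O3, C5 and C4, and then come back to C9. C5 has kept its outer oxygen as a carbonyl group, the fluorine is still on C4, and C9 now has a double bond out of the ring to the carbon with the tert-butyl group.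

The step drawn here, read from left to right, is a [2+2] cycloaddition of two ketenes to a 4-alkylidene beta-lactone (the diketene type).

Comparing left with right, two bonds form: C4-C9 and C5-O3. In the same step, C4-C5 drops to a single bond, and so does C9-O3.

The forecaster reasoned from these structures alone that a ketene pair should avoid a synchronous ring closure. It reasoned that the tert-butyl group should make C9 the richer carbon, and that the fluorine should make C5 the more electrophilic one. The forecaster expected C4-C9 to be the key interaction and to form first. It pictured O3 swinging onto C5 only afterwards. The forecaster concluded that the path should run in two stages. The forecaster judged that the transition state should be central, since only one bond would be substantially built while the ring was still open. The forecaster expected the match between the two partners to keep the barrier down, and it guessed a figure for a pair of this polarity.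

What do we look for, then, as we walk the path from the reactant end? Where the summit sits, what its height is, which new bond moves ahead of the other, and how many stages there are. What follows is electronic energy at B3LYP-D3(BJ)/def2-SVP in the gas phase wherever nothing else is named, with each barrier counted from the complex of the two partners. The bond orders are of Wiberg's kind, in the IAO basis and the charges are IAO charges.

Where on the path is the summit? The transition state lies at 28% of the stretch of the path in which the bonds change. Looking at the two new bonds there, we find that at 28% of the stretch of the path in which the bonds change the electronic energy at B3LYP-D3(BJ)/def2-SVP in the gas phase is 19.1 kcal/mol above the complex of the two partners, with C4-C9 at 1.87 Å (bond order 0.46), C5-O3 at 2.50 Å (0.12).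

The climb to this summit comes out as a barrier of 19.1 kcal/mol in electronic energy above the complex of the two partners at B3LYP-D3(BJ)/def2-SVP in the gas phase. Beside it we set a barrier of 18.3 kcal/mol in electronic energy above the complex of the two partners at ωB97M-V/def2-TZVP//B3LYP-D3(BJ)/def2-SVP in the gas phase. As to the height, the blind forecast of 18.0 kcal/mol for the barrier in electronic energy above the complex of the two partners at B3LYP-D3(BJ)/def2-SVP in the gas phase was 1.1 kcal/mol too low, which counts as a hit.

Now the shape of the summit itself. At the transition state, C4-C9 is further along than C5-O3. The blind forecast that the transition state would be central does not hold: judged by how far the bond changes have come, the transition state is early.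

Next we follow each new bond on its own and ask where it passes the midpoint of its change. C4-C9 reaches half of its change at 29% of the stretch of the path in which the bonds change, and C5-O3 reaches half of its change at 65% of that stretch. For the sequence, the blind forecast that C4-C9 would change before C5-O3 along the path holds: along the path C5-O3 lags behind C4-C9. And the number of stages? The forecast that the path would run in two stages does not hold: the path has a single stage.

On the other side of the summit we keep our eyes on C5-O3, the new bond that closes the ring. The calculation finds that at 74% of the stretch of the path in which the bonds change the electronic energy at B3LYP-D3(BJ)/def2-SVP in the gas phase is 3.9 kcal/mol below the complex of the two partners, with C4-C9 at 1.52 Å (bond order 0.91), C5-O3 at 1.74 Å (0.63). The point at 74% of that stretch is not the path's end: its energy stands 28.9 kcal/mol above the minimum at the product end of the path. Across the whole step we have a reaction energy in electronic energy between the minima at the two ends of the path at B3LYP-D3(BJ)/def2-SVP in the gas phase that comes to -32.8 kcal/mol.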